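`CO[C:9]1=[CH:3][C:4](C)(C)[S:5][CH:1]=[CH:7]1`

Let us look first at what the drawing gives us. C4 carries two methyl groups and is bonded to S5 and C3. C9 carries the methoxy group and is bonded to C3 and C7. C1 is bonded to S5 and C7 and carries one hydrogen. We count six ring atoms: S5, C1, C7, C9, C3 and C4.

The step on our board is `CO[C:9]1=[CH:3][C:4](C)(C)[S:5][CH:1]=[CH:7]1>>CO/[C:9]([CH:3]=[C:4](C)C)=[CH:7]/[CH:1]=[S:5]`.

As drawn, from left to right, this step is a six-electron ring opening of a 2H-thiopyran, in which the bond from sulfur to the saturated ring carbon breaks, to an open-chain thiocarbonyl compound with a cis middle double bond.

Reading the two sides, we see that S5-C4 breaks. C4-C3, C9-C7 and S5-C1 each rise to a double bond, and C3-C9 and C7-C1 each drop to a single bond.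

What might we anticipate from these structures alone? The forecaster pictured a six-center transition state with partial carbon-sulfur bonding to C4 still present. It expected negative charge to build on sulfur as that bond loosened. It reasoned that the methoxy group on C9 would help the barrier a little by stabilizing that polarized transition state. The forecaster judged that the two methyl groups on C4 would have a small net effect on the reaction energy. The decisive factor, in the forecaster's view, was the carbon-sulfur double bond of the product. The forecaster reasoned that this bond would be weak against the carbon-sulfur single bond and the carbon-carbon pi bond traded for it, but that tally is mistaken, since the net trade is only a carbon-sulfur sigma bond for a carbon-sulfur pi bond. On the forecaster's tally, the open chain should therefore lie clearly above the closed ring.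

Now we turn to the calculation and fix our terms: unless something else is named, an energy here is an electronic energy at ωB97M-V/def2-TZVP on geometries from B3LYP-D3(BJ)/def2-SVP in the gas phase, and a barrier is counted from the reactant at its lowest located minimum.

For the bare climb, the calculation gives a barrier in electronic energy above the reactant at its lowest located minimum at ωB97M-V/def2-TZVP//B3LYP-D3(BJ)/def2-SVP in the gas phase that comes to 27.2 kcal/mol.

The blind forecast of 27.0 kcal/mol for the barrier in electronic energy above the reactant at its lowest located minimum at ωB97M-V/def2-TZVP//B3LYP-D3(BJ)/def2-SVP in the gas phase came out 0.2 kcal/mol too low, which counts as a hit.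

Let us walk through the kinds of energy, one rung at a time. Zero-point energy comes in on the next rung, where we write a barrier in electronic energy with zero-point energy above the reactant at its lowest located minimum at ωB97M-V/def2-TZVP//B3LYP-D3(BJ)/def2-SVP in the gas phase that comes to 25.9 kcal/mol.

The enthalpy of activation is the difference in enthalpy between the saddle point and the reactant, that is, electronic energy plus zero-point energy plus thermal energy and the pressure-volume term. On that rung we have a barrier in enthalpy above the reactant at its lowest located minimum at ωB97M-V/def2-TZVP//B3LYP-D3(BJ)/def2-SVP in the gas phase that comes to 26.0 kcal/mol.

The harmonic free energy brings us to a barrier in free energy (harmonic, 1 atm) above the reactant at its lowest located minimum at ωB97M-V/def2-TZVP//B3LYP-D3(BJ)/def2-SVP in the gas phase that comes to 25.7 kcal/mol. With the other standard state, we read a barrier in free energy (harmonic, 1 M) above the reactant at its lowest located minimum at ωB97M-V/def2-TZVP//B3LYP-D3(BJ)/def2-SVP in the gas phase that comes to 25.7 kcal/mol. Treating the low modes after Grimme, we reach a barrier in free energy (low modes after Grimme, 1 atm) above the reactant at its lowest located minimum at ωB97M-V/def2-TZVP//B3LYP-D3(BJ)/def2-SVP in the gas phase that comes to 25.6 kcal/mol, and with the other standard state we reach a barrier in free energy (low modes after Grimme, 1 M) above the reactant at its lowest located minimum at ωB97M-V/def2-TZVP//B3LYP-D3(BJ)/def2-SVP in the gas phase that comes to 25.6 kcal/mol.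

From where are we counting? So far our zero is the reactant at its lowest located minimum. The path itself begins at the minimum at its reactant end, a starting point of its own. From there, back in electronic energy, we have a barrier in electronic energy above the minimum at the reactant end of the path at ωB97M-V/def2-TZVP//B3LYP-D3(BJ)/def2-SVP in the gas phase that comes to 27.2 kcal/mol.

Where does the step lead?

The path ends with a reaction energy in electronic energy between the minima at the two ends of the path at ωB97M-V/def2-TZVP//B3LYP-D3(BJ)/def2-SVP in the gas phase that comes to 20.5 kcal/mol.

We also note a reaction energy in electronic energy between the minima at the two ends of the path at B3LYP-D3(BJ)/def2-SVP in the gas phase that comes to 14.4 kcal/mol.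

Then comes a reaction energy in electronic energy between the separate, relaxed molecules of the two sides at ωB97M-V/def2-TZVP//B3LYP-D3(BJ)/def2-SVP in the gas phase that comes to 14.3 kcal/mol.

The blind forecast of 9.0 kcal/mol for the reaction energy in electronic energy between the separate, relaxed molecules of the two sides at ωB97M-V/def2-TZVP//B3LYP-D3(BJ)/def2-SVP in the gas phase came out 5.3 kcal/mol too low.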